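Let us begin at the reactant end of the path, where you have two separate molecules and no bond has started to change: `O=[C:6]=[CH2:5].COC=[C:8]=[O:4]>>CO/C=[C:8]1\[CH2:5][C:6](=O)[O:4]1`. As drawn, from left to right, this step is a [2+2] cycloaddition of two ketenes to a 4-alkylidene beta-lactone (the diketene type).

What do you have on the left? `[CH2:5]=[C:6]=O` is the parent ketene: a methylene end, C5, is double-bonded to the central carbon C6, which carries a double bond to its own oxygen. C5 bears two hydrogens and nothing else. The second molecule, `COC=[C:8]=[O:4]`, is also a ketene, and here the labels fall differently. C8 is its central carbon, and O4 is the oxygen double-bonded to C8. The other neighbour of C8 is a carbon with one hydrogen and a methoxy group. That carbon carries no label, and its double bond to C8 stands at both ends of the step.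

Which atoms meet? Read the product, `CO/C=[C:8]1\[CH2:5][C:6](=O)[O:4]1`. C5 is now bonded to C8, and C6 is bonded to O4. So two bonds form, C5-C8 and C6-O4, and the product holds a four-membered ring that runs C5, C6, O4, C8 and back to C5.

What gives way? No bond breaks outright. C5-C6 drops to a single bond, and C8-O4 drops to a single bond. Both stay on as sides of the ring.

What does each ring atom bear in the product? C5 is a methylene group with its two hydrogens. C6 keeps its own oxygen as a carbonyl group outside the ring. O4 carries nothing beyond its two ring bonds. C8 holds the double bond to the methoxy-bearing carbon, now outside the ring, and that is the alkylidene of the class name.

And the substituents? Only the second molecule has one beyond hydrogen: the methoxy group, which stands on the neighbour of C8. Each new bond joins an atom of one molecule to an atom of the other: C5 and C6 come from the parent ketene, C8 and O4 from the methoxy-bearing one.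

Counted from the complex of the two partners, the energies are electronic, at B3LYP-D3(BJ)/def2-SVP in the gas phase; how far a bond has come is measured by the share made of its change in Wiberg bond order from end to end of the path. 17.4 kcal/mol is the barrier, -30.7 kcal/mol the reaction energy. The saddle point in numbers: C5-C8 1.60 Å (bond order 0.77) and C6-O4 2.43 Å (bond order 0.16). 46%: so far, on the mean, the two forming bonds have come at the saddle point; over 251 steps of the class, computed alike, the median is 33%, and the middle eight tenths run from 26% to 44%: this step lies over the upper end of that span. Of these steps the half with a reaction energy of -30.8 kcal/mol or under has its saddle points at a median of 28%, the other half at 39%: in this class the bonds have come less far at the saddle points of the more downhill steps; this step is of the less downhill half. Its class beside two others computed alike, in the order of their median reaction energies; each gives that median and the median of how far the bonds have come at the saddle points: 123 steps of the kind a 1,3-dipolar cycloaddition of an azomethine ylide to an alkyne: -67.2 kcal/mol, 21%; this step's own class, 251 steps: -30.8 kcal/mol, 33%; 284 steps of the kind a four-electron ring opening of a 1-azetine: -6.2 kcal/mol, 46%. In 97 of every 100 steps of this step's class the bond that stands in C5-C8's place is further along at the saddle point than the one in C6-O4's, in 0 the other way round; in 3 the two are level or no call can be made; in this step C5-C8 is the further along. On a next step of this step's class allow for 11 points to either side of the class's median: eight of ten or more of its steps lie within that; less far the more downhill that next step is.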